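`[CH2:6]=[O+:4][O-:5].CC(C)[C:9](C)=[CH2:3]>>CC(C)[C:9]1(C)[CH2:6][O:4][O:5][CH2:3]1`

`[CH2:6]=[O+:4][O-:5].C[C:9](c1ccccc1)=[CH2:3]>>C[C:9]1(c2ccccc2)[CH2:6][O:4][O:5][CH2:3]1`

Taken from left to right as drawn, the one reaction is a 1,3-dipolar cycloaddition of a carbonyl oxide to an alkene and so is the other.

One group is swapped between the two drawings: C9 carries an isopropyl group in the isopropyl member and a phenyl group in the phenyl member. On the left-hand side of each reaction stand two separate molecules. One is the carbonyl oxide, shared by both members: a methylene carbon C6 double-bonded to the positively charged O4, which carries the negatively charged O5. The other is the alkene, with a methylene end C3 double-bonded to C9; C9 also bears a methyl group and the swapped group. The right-hand side is one molecule with a five-membered ring, whose atoms in order are C9, C6, O4, O5 and C3. Two bonds form, C6-C9 and O5-C3, and the left-hand side has neither of them. C6-O4 drops to a single bond, C9-C3 drops to a single bond, and the formal charges on O4 and O5 are gone. The swapped group sits directly on C9, an atom whose bonds change: on the left-hand side C9 is an alkene carbon, on the right-hand side a ring carbon.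

Right-hand side less left-hand side, taken between the separate, relaxed molecules of the two sides: that is either member's reaction energy; the level B3LYP-D3(BJ)/def2-SVP and electronic energy are common to the four reaction energies; lower means further towards the negative; at 1.0 kcal/mol or less apart, two reaction energies are too close to call; the same structures, those optimised in the gas phase, are used in both media.

The reaction energies in the gas phase are -64.3 kcal/mol (the isopropyl member) and -63.3 kcal/mol (the phenyl member); neither is named as the lower, since 1.0 kcal/mol is too close to call.

Taken in a conductor-like polarizable continuum model of toluene, the reaction energy is -62.6 kcal/mol in the isopropyl member's case and -60.8 kcal/mol in the phenyl member's; the difference comes to 1.8 kcal/mol, and the lower value belongs to the isopropyl member.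

Subtracting the isopropyl member's reaction energy from the phenyl member's gives the energy of a formal exchange: the phenyl member's reaction forwards, the isopropyl member's backwards.

The shifts from the gas phase to the conductor-like model of toluene are +1.7 kcal/mol (the isopropyl member) and +2.5 kcal/mol (the phenyl member); the difference was +1.0 kcal/mol and becomes +1.8 kcal/mol: a change of 0.8 kcal/mol.

In this class, where 196 pairs of 175 reactions are counted, this change of medium shifts a reaction energy by 2.3 kcal/mol and the difference within a pair by 0.3 kcal/mol, median sizes; in eight pairs out of ten the difference changes by at most 0.6 kcal/mol; ranking is possible in the gas phase for 136 pairs: in the conductor-like model of toluene the ranking comes out the same in 130, opposite in none, too close to call in 6; this pair was itself counted.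

If a further pair from the class is to be judged, estimate the difference in the conductor-like model of toluene by the one in the gas phase; eight times out of ten the two lie within 0.6 kcal/mol; the ranking is kept in 130 of 136 ranked pairs; the 0.3 kcal/mol of a difference compares with 2.3 kcal/mol for a reaction energy on its own: at least double; the counts compare one setting with the other and give no verdict on the continuum model.

The rule, applied to this pair, misses by 0.8 kcal/mol, outside the 0.6 kcal/mol allowed; the call is too close in the gas phase; in the conductor-like model of toluene the lower reaction energy belongs to the isopropyl member.

How often such an estimate holds was counted on some computed cases of the class; for further cases it may hold less often.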